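`N[N:3](N[C:9](O)=[O:6])[C:7](=O)O`

Two bonds have to be made here, N3-C9 and C7-O6, and one has to go: N3-C7 breaks. The starting material is `N[N:3](N[C:9](O)=[O:6])[C:7](=O)O`. In it N3 carries an amino group, the carboxyl carbon C7, and a nitrogen with one hydrogen that leads on to C9. C9 is itself a carboxyl carbon, with a hydroxyl group and the doubly bonded oxygen O6. The product is `N[N:3]1N[C@:9]1(O)[O:6][C:7](=O)O`. There N3, its neighbouring nitrogen and C9 make up a three-membered ring, C9 keeps its hydroxyl group, and O6 now holds the carboxyl group built on C7. C9-O6 drops to a single bond in the drawing. In plain terms, the carboxyl group on N3 moves over to O6 while N3 takes hold of C9.

At the transition state the reacting atoms N3, C9, O6 and C7 form a ring of four atoms. That leaves a few practical questions. How high is the barrier for such a shift? Where on the path does the top lie? Do the two new bonds change in one go, or one and then the other?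

Two conventions are needed to follow the path. On the energies, barriers are counted from the minimum at the reactant end of the path; unless something else is named they are given in electronic energy, in the gas phase, at B3LYP-D3(BJ)/def2-SVP. On the bonding, the charges are IAO charges and the bond orders are of Wiberg's kind, in the IAO basis.

Start at the reactant end and look at the three distances that matter: from N3 across to C9, from C7 across to O6, and along the bond that still ties the carboxyl group to N3. The calculation finds that 4% into the stretch of the path in which the bonds change, the electronic energy at B3LYP-D3(BJ)/def2-SVP in the gas phase stands at 43.2 kcal/mol above the minimum at the reactant end of the path; N3-C9 is 1.99 Å long (bond order 0.10), C7-O6 is 2.42 Å long (0.02), N3-C7 is 1.45 Å long (0.95).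

Next comes the top of the path. In the computed profile, the transition state lies at 56% of the stretch of the path in which the bonds change. The climb to that point comes out as an 82.4 kcal/mol barrier in electronic energy above the minimum at the reactant end of the path at B3LYP-D3(BJ)/def2-SVP in the gas phase. A single-point check on the same geometries returns an 80.1 kcal/mol barrier in electronic energy above the minimum at the reactant end of the path at ωB97M-V/def2-TZVP//B3LYP-D3(BJ)/def2-SVP in the gas phase.

Now go to the product end and look at the same three distances again: the ring bond at N3, the link from O6 to the migrating carbon, and the gap where the carboxyl group used to sit on nitrogen. Here, 97% into the stretch of the path in which the bonds change, the electronic energy at B3LYP-D3(BJ)/def2-SVP in the gas phase stands at 66.0 kcal/mol above the minimum at the reactant end of the path; N3-C9 is 1.42 Å long (bond order 0.92), C7-O6 is 1.46 Å long (0.82), N3-C7 is 2.21 Å long (0.08).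

That leaves the question of sequence for the two new bonds. Is the ring closure or the arrival of the carboxyl group on oxygen the one that moves sooner? As for these two, along the path N3-C9 changes before C7-O6.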